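`O=[C:6]([CH:1]=[N+:4]=[N-:9])[CH2:3]C1OCCO1>>[N:9]#[N:4].O=[C:6]=[CH:1][CH2:3]C1OCCO1`

`O=[C:6]([CH:1]=[N+:4]=[N-:9])[CH2:3]c1ncco1>>[N:9]#[N:4].O=[C:6]=[CH:1][CH2:3]c1ncco1`

Taken from left to right as drawn, each of the two reactions is a Wolff rearrangement.

One swap separates the two structures: the group on C3 is a 1,3-dioxolan-2-yl ring in the 1,3-dioxolan-2-yl member and an oxazol-2-yl ring in the oxazol-2-yl member. The 1,3-dioxolan-2-yl ring is saturated, with five ring atoms, two of them oxygen; the oxazol-2-yl ring also has five ring atoms, among them one oxygen and one nitrogen, plus two double bonds.

Left-hand side of each member: one neutral molecule, a diazo ketone. C6 is the carbonyl carbon, bonded to the methylene carbon C3 and to C1. C1 carries one hydrogen and the diazo unit, with a formal plus charge on N4 and a formal minus charge on N9.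

Right-hand side of each member: two molecules, dinitrogen and a ketene. N4-N9 is a triple bond there, against a double bond on the left. In the ketene, C6 is double-bonded to its oxygen and to C1.

Bonds, for both members: C3-C1 forms, C3-C6 breaks, C1-N4 breaks, and C6-C1 rises to a double bond.

The changed group sits directly on an atom whose bonds change: it is attached to C3, which is joined to C6 on the left and to C1 on the right.

What is compared throughout is the reaction energy at B3LYP-D3(BJ)/def2-SVP in the gas phase; structures are not part of the comparison: reactants and products are those of B3LYP-D3(BJ)/def2-SVP, and so are the harmonic frequencies; for both members the reaction energy is taken between the separate, relaxed molecules of the two sides, right-hand side less left-hand side; two reaction energies within 1.0 kcal/mol of each other are too close to call; otherwise the more negative one is named as the lower; each free energy is that of ideal gases at 1 atm and 298.15 K; both reactions split one molecule into two; the entropy gained with the new free motion enters only the free energy, with a minus sign. In electronic energy the 1,3-dioxolan-2-yl member shows a reaction energy of -23.7 kcal/mol, the oxazol-2-yl member one of -20.3 kcal/mol; the 1,3-dioxolan-2-yl member's reaction energy is the lower of the two, by 3.4 kcal/mol. For the reaction energy in free energy the calculation returns -36.0 kcal/mol for the 1,3-dioxolan-2-yl member and -33.1 kcal/mol for the oxazol-2-yl member, so that the 1,3-dioxolan-2-yl member lies 2.9 kcal/mol lower. On paper, the oxazol-2-yl member's reaction forwards and the 1,3-dioxolan-2-yl member's backwards add up to an exchange, whose energy is the oxazol-2-yl member's reaction energy less the 1,3-dioxolan-2-yl member's. The shifts from electronic energy to free energy are -12.3 kcal/mol (the 1,3-dioxolan-2-yl member) and -12.8 kcal/mol (the oxazol-2-yl member): the difference goes from +3.4 kcal/mol to +2.9 kcal/mol, a change of 0.5 kcal/mol. The count for this class covers 135 pairs built from 108 reactions: this change of the kind of energy shifts a reaction energy by 12.5 kcal/mol and the difference within a pair by 0.4 kcal/mol, median sizes; in eight pairs out of ten the difference changes by at most 0.7 kcal/mol; a lower member can be named in electronic energy in 63 pairs: in free energy the same member is lower in 48, the other in none, and the call is too close in 15; this pair was itself counted for the class. For a pair of the class that was not counted, take the difference in free energy to be its value in electronic energy: within 0.7 kcal/mol of that value eight times out of ten; the lower member stays the lower in 48 of 63 pairs that can be ranked; for a single reaction energy the median shift is 12.5 kcal/mol: at least twice a difference's 0.4 kcal/mol; what is measured is the change of the kind of energy, not the error of the harmonic treatment. In this pair the difference changes by 0.5 kcal/mol, within the rule's 0.7 kcal/mol; the 1,3-dioxolan-2-yl member stays the lower member, in electronic energy and in free energy.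

How often such an estimate holds was counted on some computed cases of the class; for further cases it may hold less often.

B3LYP-D3(BJ)/def2-SVP puts the electronic reaction energies too high: on the same geometries ωB97M-V/def2-TZVP gives -35.3 kcal/mol for the 1,3-dioxolan-2-yl member and -32.2 kcal/mol for the oxazol-2-yl member.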